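Read the drawing outward from the reacting atoms: `COc1cccc([N:4]([SiH3:1])[C:8](C)=[O:6])c1>>COc1cccc(/[N:4]=[C:8](\C)[O:6][SiH3:1])c1`. As drawn, from left to right, this step is a 1,3-shift of a silyl group from nitrogen to oxygen.

On the left, N4 carries three groups: the silyl group through Si1, the aromatic ring, and the acetyl group through C8. Si1 bears three hydrogens, and N4 is its one other neighbour. C8 bears a methyl group, is singly bonded to N4, and is doubly bonded to O6. O6 has C8 as its one neighbour, and it has no bond to Si1 on the left. The reacting atoms therefore make a short chain, Si1, N4, C8, O6, with silicon at the nitrogen end and the carbonyl oxygen at the other.

The aromatic ring is a six-membered benzene ring with two substituents: N4 on one ring carbon and a methoxy group on another, with a single ring carbon between those two positions. None of the bonds in the ring or the methoxy group appears among those that change. Neither side of the arrow carries a formal charge, and both sides hold the same atoms, so the product is an isomer of the reactant.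

Four bonds change, all among the four atoms of the chain. Si1-N4 breaks and Si1-O6 forms. N4-C8 rises to a double bond, and C8-O6 drops to a single bond.

The product has its silyl group on oxygen and a new carbon-nitrogen double bond, drawn with the aromatic ring and the methyl group on the same side.

B3LYP-D3(BJ)/def2-SVP, gas phase, for energies, geometries and harmonic frequencies alike; in this class one molecule passes through the saddle point, and both barriers count from the reactant at its lowest located minimum. Vibrations keep half a quantum each even at absolute zero: the zero-point energy; its change on the way to the saddle point goes into the barrier. This reaction's barrier: 12.2 kcal/mol in electronic energy, 12.2 kcal/mol with zero-point energy; the correction is 0.0 kcal/mol. 104 reactions of the class are counted: their median correction is -0.5 kcal/mol, and four of five run from -0.8 kcal/mol to -0.3 kcal/mol. Taking 0.5 kcal/mol off the electronic barrier of each of these reactions gave the one with zero-point energy to within 0.3 kcal/mol in at least four cases in five: the margin to keep. 12.2 kcal/mol less 0.5 kcal/mol leaves 11.7 kcal/mol; computed: 12.2 kcal/mol; the gap, 0.5 kcal/mol, lies outside the margin.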